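In `O=[N+]([O-])c1cccc(=[S:7])[nH:9]1`, N9 carries H9, the ring carbon on one side of N9 is double-bonded to S7, and the ring carbon on the other side bears the nitro group. In `Clc1cccc(=[S:7])[nH:9]1`, a chlorine atom stands at that carbon, and every other atom is unchanged. The varied group sits on no reacting atom: its carbon stands next to N9, with N9 and the sulfur-bearing carbon between it and S7. The partner in both reactions is one water molecule, shown for the nitro member in `O=[N+]([O-])c1cccc(=[S:7])[nH:9]1.[OH2:4]>>O=[N+]([O-])c1cccc([SH:7])[n:9]1.[OH2:4]`. Water takes H9 from N9 and passes H4 to S7: H9-O4 forms, S7-H4 forms, H9-N9 breaks and O4-H4 breaks. N9 ends without hydrogen and S7 ends with one. What does the exchange of chloro for nitro do to the barrier, what does each transition state look like, and where does each reaction end?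

Here the level is ωB97M-V/def2-TZVP//B3LYP-D3(BJ)/ma-def2-SVP (with p functions on hydrogen) in a conductor-like polarizable continuum model of water, energies are told in electronic energy and a barrier is measured from the separated molecules, save where something else is named; the geometries were optimised in that medium too. As for the barrier, from the chloro member to the nitro member the barrier in electronic energy above the separated molecules at ωB97M-V/def2-TZVP//B3LYP-D3(BJ)/ma-def2-SVP (with p functions on hydrogen) in a conductor-like polarizable continuum model of water goes down by 3.0 kcal/mol, from 8.4 kcal/mol to 5.4 kcal/mol.

For what follows at the transition states, the charges are IAO charges and the bond orders are of Wiberg's kind, in the IAO basis, at B3LYP-D3(BJ)/ma-def2-SVP (with p functions on hydrogen). N9 stands next to the varied carbon, and the bond to look at next is H9-N9. How does it stand against H9-O4, the other bond at H9? H9-N9 and H9-O4 are about equally far along at the transition state of the nitro member, and H9-N9 and H9-O4 are about equally far along at the transition state of the chloro member. Then the water's own bond: how far has O4-H4 come beside H9-N9? H9-N9 is further along than O4-H4 at the transition state of the nitro member, and at the transition state of the chloro member, O4-H4 is less advanced than H9-N9. At O4, how does the new bond compare with the old? At the transition state of the nitro member, O4-H4 is less advanced than H9-O4, and at the transition state of the chloro member, H9-O4 is further along than O4-H4. And S7-H4, the new bond at the sulfur atom? H9-N9 is further along than S7-H4 at the transition state of the nitro member, and at the transition state of the chloro member, S7-H4 is less advanced than H9-N9. Against H9-O4, at the transition state of the nitro member, S7-H4 is less advanced than H9-O4, and at the transition state of the chloro member, S7-H4 is less advanced than H9-O4. Where on the path do the transition states stand? The transition state is late in both members. Beyond the single bonds, what of the average progress, the charges and the evenness of the change? The two members are about the same in the mean share of their change in bond order that the four forming and breaking bonds have made, the charge on H9, the charge on N9, the charge on S7, the charge on O4, the charge on H4 and the synchronicity, all at the transition state.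

The ends of the two reactions remain: the reaction energy in electronic energy between the separate, relaxed molecules of the two sides at ωB97M-V/def2-TZVP//B3LYP-D3(BJ)/ma-def2-SVP (with p functions on hydrogen) in a conductor-like polarizable continuum model of water for the nitro member, -0.9 kcal/mol, is lower than that for the chloro member, 1.3 kcal/mol. Back at the barriers, the barrier in electronic energy above the separated molecules at B3LYP-D3(BJ)/ma-def2-SVP (with p functions on hydrogen) in a conductor-like polarizable continuum model of water for the chloro member, 7.0 kcal/mol, is higher than that for the nitro member, 5.1 kcal/mol.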